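How does the fluorinated ketene `O=[C:8]=[CH:2]F` join acetaldehyde, `C[CH:7]=[O:4]`, and how high is the climb on the way?

Let us begin with what the drawings tell us. On one side sits C2, which carries the fluorine and one hydrogen and is doubly bonded to C8. C8 bears a doubly bonded oxygen as its only other neighbour. On the other side sits C7, which carries the methyl group and one hydrogen and is doubly bonded to O4. The product `C[C@H:7]1[O:4][C:8](=O)[C@@H:2]1F` is a ring of four atoms. Two bonds must form for that: C2-C7 and C8-O4. In the same step C2-C8 drops to a single bond, and C7-O4 drops to a single bond. The fluorine stays on C2, and the methyl group stays on C7.

Now, what would someone expect with only these drawings in hand? The forecaster reasoned that C8 would be strongly electrophilic between its oxygen and its carbon. The forecaster thought that the fluorine on C2 would make C8 keener still to accept a lone pair. O4 should be the most nucleophilic site of the aldehyde. A lone pair of O4 would then reach toward C8 first. C7 should swing onto C2 only once that contact was substantially made. The forecaster expected a path in two stages, an addition of oxygen to carbon and then a ring closure. The transition state should sit central on the path. The forecaster reasoned that an awkward approach and charge separation would weigh on the barrier.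

With those expectations on the table, let us walk the path. Two conventions come along for the walk. For the energies, what follows is electronic energy at B3LYP-D3(BJ)/def2-SVP in the gas phase wherever nothing else is named, with each barrier counted from the complex of the two partners. For the bonds, the bond orders are of Wiberg's kind, in the IAO basis.

Keep your eye on the two pairs of atoms that must join: at 1% of the stretch of the path in which the bonds change the electronic energy at B3LYP-D3(BJ)/def2-SVP in the gas phase is 9.7 kcal/mol above the complex of the two partners, with C2-C7 at 2.75 Å (bond order 0.04), C8-O4 at 2.18 Å (0.13).

Where on this stretch does the saddle point stand? The transition state lies at 26% of the stretch of the path in which the bonds change. The blind forecast that the transition state would be central does not hold: judged by how far the bond changes have come, the transition state is early.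

How high is that saddle point? The calculation arrives at a barrier of 15.7 kcal/mol in electronic energy above the complex of the two partners at B3LYP-D3(BJ)/def2-SVP in the gas phase. Right beside it stands a barrier of 17.7 kcal/mol in electronic energy above the complex of the two partners at ωB97M-V/def2-TZVP//B3LYP-D3(BJ)/def2-SVP in the gas phase. For the height itself, the blind forecast of 28.0 kcal/mol for the barrier in electronic energy above the complex of the two partners at B3LYP-D3(BJ)/def2-SVP in the gas phase lies 12.3 kcal/mol over the calculated value.

Do the two new bonds change together or one after the other? The blind forecast that C8-O4 would change before C2-C7 along the path has the numbers leaning in its favour: the bond orders at both ends of the stretch put C8-O4 ahead, though the lead is not wide enough on every measure for a firm call.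

And what of the overall shape of the path? The forecast that the path would run in two stages does not hold: the path has a single stage.

One last look at the same two pairs of atoms, now at the other end of the stretch, completes the walk: at 99% of the stretch of the path in which the bonds change the electronic energy at B3LYP-D3(BJ)/def2-SVP in the gas phase is 24.6 kcal/mol below the complex of the two partners, with C2-C7 at 1.61 Å (bond order 0.92), C8-O4 at 1.38 Å (0.99).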